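In `[CH-:1]=[NH2+:6].CO/C(N)=[CH:3]/C>>CO/C(N)=[C:3](/C)[CH2:1][NH2:6]`, the bonds to be made are C1-H3 and C1-C3, and the bond to be broken is C3-H3. Its class: steps of two public data sets, computed anew, in which bonds between the same elements form, break and change their order in the same pattern. C1-N6 drops to a single bond in the same step. One reactant, `[CH-:1]=[NH2+:6]`, holds a single carbon, C1, and a single nitrogen, N6. C1 carries one hydrogen and a formal negative charge; N6 carries two hydrogens and a formal positive charge; the two atoms are joined by a double bond, and the species is neutral overall. The other reactant, `C/[CH:3]=C(\N)OC`, is an open-chain alkene. C3 is one end of its carbon-carbon double bond and carries H3 and a methyl group. The other end of that double bond carries a methoxy group and an amino group, and neither group has a bond that changes. H3 starts on C3 and ends on C1. C1 takes part in three of the four bond changes and C3 in two. At the saddle point, C1, H3 and C3 form a ring of three atoms, and C1-N6 lies outside it. New in the product, `CO/C(N)=[C:3](/C)[CH2:1][NH2:6]`, is the C1-C3 bond: C3 now bears a methylene carbon, C1, in the place of H3, and C1 bears the former H3, its own hydrogen and the amino nitrogen N6, with the formal charges gone. The double bond at C3 remains as drawn in the reactant. Counted from the separated molecules: electronic energies, gas phase, geometries from B3LYP-D3(BJ)/def2-SVP throughout. At B3LYP/def2-SVP this step's barrier is 23.9 kcal/mol, at B3LYP-D3(BJ)/def2-SVP 19.6 kcal/mol: a move by -4.3 kcal/mol. In its class, 48 steps computed alike, the same change comes to -4.5 kcal/mol in the median and to between -6.2 kcal/mol and -3.6 kcal/mol in eight of ten: this step lies inside that span. In eight of ten or more of these steps the class's median, added to the barrier at B3LYP/def2-SVP, gave the barrier at B3LYP-D3(BJ)/def2-SVP to within 1.7 kcal/mol: on a next step of the class computed alike allow for that much. This step's own sum, 19.4 kcal/mol, misses its barrier at B3LYP-D3(BJ)/def2-SVP by 0.2 kcal/mol: within the allowance; with nothing added the two barriers lie 4.3 kcal/mol apart; this step is one of the 48 steps counted.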